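What bonds change, and between which atoms, in the reaction `CC(C)[C@@H:5]1[CH2:10][c:1]2[cH:8][cH:7][cH:9][cH:4][c:3]21>>CC(C)/[CH:5]=[c:3]1/[c:1](=[CH2:10])[cH:8][cH:7][cH:9][cH:4]1`?

As drawn, from left to right, this step is an electrocyclic ring opening of a cyclobutene.

The bond that has to break is C5-C10, and no bond has to be made between atoms that stand apart in the reactant: every other change is a change of order between atoms already joined. C5-C3 rises to a double bond, and C1-C10 rises to a double bond. C1-C3 drops to a single bond, C4-C3 drops to a single bond, C1-C8 drops to a single bond, and C7-C9 drops to a single bond. C8-C7 rises to a double bond, and C9-C4 rises to a double bond.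

The reactant is a six-membered carbon ring, C1, C8, C7, C9, C4 and C3 in that sequence, drawn as a benzene ring. It is fused along C1-C3 to a four-membered ring made of C5, C10, C1 and C3. C1 and C3 are the two fusion carbons and bear no hydrogen; C1 is bonded to C10 and C3 to C5. C5 is a stereocentre and bears one hydrogen and an isopropyl group. C10 is a methylene carbon. C8, C7, C9 and C4 bear one hydrogen each, and no hydrogen changes its carbon. The atoms of the isopropyl group take part in none of the bond changes.

In the product the four-membered ring is lost, and the six-membered ring carries two exocyclic double bonds on neighbouring carbons. C10 is a methylene end on C1. C5 bears its hydrogen and the isopropyl group on C3, and as drawn the isopropyl group and C1 stand on opposite sides of the double bond C5-C3.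

In this class one molecule passes through the saddle point; level, geometries and harmonic frequencies: B3LYP-D3(BJ)/def2-SVP, gas phase; both barriers count from the reactant at its lowest located minimum.

The energy that vibrations keep at absolute zero, the zero-point energy, differs between starting point and saddle point: that difference is added.

In electronic energy 40.5 kcal/mol, with zero-point energy 38.3 kcal/mol: this reaction's correction comes to -2.2 kcal/mol.

208 reactions of the class are counted: their median correction is -1.8 kcal/mol, and four of five run from -2.1 kcal/mol to -1.6 kcal/mol.

A margin of 0.3 kcal/mol around the electronic barrier less 1.8 kcal/mol took in at least four in five of these reactions: keep it for a further reaction.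

40.5 kcal/mol less 1.8 kcal/mol leaves 38.7 kcal/mol; computed: 38.3 kcal/mol; the gap, 0.4 kcal/mol, lies outside the margin.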